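Take the reaction as drawn and read off what sits on the reacting atoms: `C[N+:7]([C-:1](c1ccc(F)cc1)[CH:9]=[CH2:5])=[CH2:3]>>C[N:7]1[C:1](c2ccc(F)cc2)=[CH:9][CH2:5][CH2:3]1`. The step drawn here, read from left to right, is a 1,5-electrocyclisation of a C-vinyl azomethine ylide. What does the left side hold? N7 bears a methyl group and a formal positive charge, and a double bond ties it to C3, a methylene end. Its other neighbour, C1, bears the formal negative charge and carries a para-fluorophenyl group. C1 also carries the vinyl group, in which C9 is joined by a double bond to the terminal methylene carbon C5. You are looking at an open chain of five atoms, C3, N7, C1, C9 and C5, with C3 and C5 at its two ends. And the right side? It is a neutral molecule with a five-membered ring made of those same atoms, one nitrogen among four carbons. Which bond is new? C3-C5 forms and closes the ring. Which bonds are gone? As drawn, no bond breaks outright. What becomes of the double bonds? N7-C3 drops to a single bond, and C9-C5 drops to a single bond as well. C1-C9 rises to a double bond inside the ring. Neither formal charge stands on the product side. The two levels differ in how the energy is computed, not in the structures: the geometries are those of B3LYP-D3(BJ)/def2-SVP; each reaction energy is taken between the reactant and the product, each at its lowest located minimum; the energies are electronic, in the gas phase. From B3LYP-D3(BJ)/def2-SVP to ωB97M-V/def2-TZVP this step's reaction energy goes from -38.8 kcal/mol to -46.9 kcal/mol: the reaction energy shifts by -8.1 kcal/mol. In this class, with 124 steps counted, the same change of level shifts the reaction energy by -6.4 kcal/mol in the median, by -8.1 kcal/mol to -3.9 kcal/mol in eight of ten; this step is among those counted and lies at the lower end of that span. With a further step of this class in hand, take 6.4 kcal/mol off the value at B3LYP-D3(BJ)/def2-SVP, and the result estimates that step's reaction energy at ωB97M-V/def2-TZVP; 2.5 kcal/mol is the margin (how far that span reaches from its median); the margin tells how well the one level can stand in for the other in this class, not how accurate either is. Applied to this step, the rule turns -38.8 kcal/mol into -45.2 kcal/mol (less 6.4 kcal/mol), against -46.9 kcal/mol at ωB97M-V/def2-TZVP, a gap of 1.7 kcal/mol, inside the margin.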